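What does the barrier of this step come to in two kinds of calculation, and what should I allow for on a next step of its class?

Let us take it from the groups on the reacting atoms, as the drawing gives them: `CCC(=O)[N-:7][N+:9](C)=[CH2:6].Br[C:2]#[CH:1]>>CCC(=O)[N:7]1[N:9](C)[CH2:6][CH:1]=[C:2]1Br`. As drawn, from left to right, this step is a 1,3-dipolar cycloaddition of an azomethine imine to an alkyne. In `[CH2:6]=[N+:9](C)[N-:7]C(=O)CC`, N7 carries the negative formal charge and a propanoyl group, and it is bonded to N9. N9 carries the positive formal charge and a methyl group, and a double bond joins it to C6, a methylene end. In `[CH:1]#[C:2]Br`, a triple bond joins C1 and C2: C1 bears a hydrogen, C2 a bromine. Two bonds form: C6-C1, from the methylene end to the hydrogen-bearing carbon, and N7-C2, from the acylated nitrogen to the bromine-bearing carbon. C6-N9 drops to a single bond, and C1-C2 drops to a double bond. The product, `CCC(=O)N1C(Br)=CCN1C`, has one new five-membered ring, and both formal charges are gone from its nitrogens.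

Both barriers are electronic energies in the gas phase, counted from the separated molecules, on geometries from B3LYP-D3(BJ)/def2-SVP. This step's barrier is 15.0 kcal/mol at B3LYP/def2-SVP and 6.5 kcal/mol at B3LYP-D3(BJ)/def2-SVP: it moves by -8.5 kcal/mol. Over 54 steps of the class, computed alike, that change has a median of -7.6 kcal/mol; its middle eight tenths run from -9.3 kcal/mol to -6.8 kcal/mol: this step lies inside that span. For a next step of this class computed alike, add the class's median to its barrier at B3LYP/def2-SVP and allow 1.7 kcal/mol either way for the barrier at B3LYP-D3(BJ)/def2-SVP: the sum lay that near in eight of ten or more of the steps counted. For this step the sum of 15.0 kcal/mol and the median is 7.4 kcal/mol; the barrier at B3LYP-D3(BJ)/def2-SVP is 6.5 kcal/mol, 0.9 kcal/mol away, within the allowance; without the median the distance is 8.5 kcal/mol. The 54 steps counted include this step.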